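How far, and which way, is the barrier of this reaction corrected, and what margin do I keep on a further one of its class?

Let us begin with the groups at the reacting atoms in the reaction as drawn: `[CH2:7]=[N+:6]=[N-:9].COC(=O)[C:3]#[N:8]>>COC(=O)[C:3]1=[N:8][N:9]=[N:6][CH2:7]1`. As drawn, from left to right, this step is a 1,3-dipolar cycloaddition of a diazo compound to a nitrile.

Neither molecule on the left contains a ring. The diazo compound is a chain of three atoms. Its end carbon, C7, carries two hydrogens and no other substituent, and it is double-bonded to the central nitrogen N6, which bears a formal positive charge. N6 is also double-bonded to the terminal nitrogen N9, which bears a formal negative charge and carries no substituent.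

The nitrile has a cyano group whose carbon, C3, is triple-bonded to the nitrogen N8, and it has no formal charges. C3 has one further neighbour, the carbonyl carbon of a methyl ester group, so an ester group stands directly on one reacting atom. N8 carries nothing beyond its triple bond.

Two new bonds are needed, one at each end of the three-atom chain. C7-C3 forms between the end carbon of the diazo compound and the cyano carbon, a new carbon-carbon bond. N9-N8 forms between the terminal nitrogen and the cyano nitrogen, a new nitrogen-nitrogen bond. C7-N6 drops to a single bond, and C3-N8 is drawn as a double bond on the right.

The product is a ring through C3, N8, N9, N6 and C7, with no formal charge on N6 or N9. C7 is now a ring methylene, and C3 bears the ester group.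

B3LYP-D3(BJ)/def2-SVP, gas phase, for energies, geometries and harmonic frequencies alike; in this class two molecules meet at the saddle point, and both barriers count from the separated molecules. Added here is the change in zero-point energy, the energy that a molecule's vibrations keep even at absolute zero. 11.3 kcal/mol in electronic energy, 13.0 kcal/mol with zero-point energy: a correction of +1.7 kcal/mol. 47 reactions counted for the class: a median correction of +1.4 kcal/mol, four in five between +0.9 kcal/mol and +1.8 kcal/mol. For a further reaction of the class: its electronic barrier plus 1.4 kcal/mol, margin 0.5 kcal/mol: enough in at least four of five counted reactions. This reaction's own sum, 12.7 kcal/mol, misses the computed 13.0 kcal/mol by 0.3 kcal/mol: inside the margin.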